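The drawing shows two molecules, the diazo compound `CC(=O)[CH:6]=[N+:1]=[N-:9]` and the alkene `C[C:5](C)=[CH2:8]`. In the diazo compound, C6 carries an acetyl group and one hydrogen and is joined to N1, and N1 is joined to the terminal nitrogen N9. C6 and N9 are the two ends of this three-atom unit. In the alkene, C5 carries two methyl groups, and C8 is a methylene end with two hydrogens. C5 and C8 are the two ends of the double bond.

How can these four ends pair up? Each end of the diazo unit has to meet one end of the double bond, and that can happen in two ways. On the substituted carbon at carbon path, C6-C5 and N9-C8 are the new bonds: `CC(=O)[CH:6]=[N+:1]=[N-:9].C[C:5](C)=[CH2:8]>>CC(=O)[C@H:6]1[N:1]=[N:9][CH2:8][C:5]1(C)C`. Going round the ring of `CC(=O)[C@H:6]1[N:1]=[N:9][CH2:8][C:5]1(C)C`, C6 is bonded to C5, C5 to C8, C8 to N9, N9 to N1, and N1 back to C6. The carbon with the acetyl group therefore stands next to the carbon with the two methyl groups.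

On the substituted carbon at nitrogen path, C6-C8 and N9-C5 are the new bonds: `CC(=O)[CH:6]=[N+:1]=[N-:9].C[C:5](C)=[CH2:8]>>CC(=O)[C@@H:6]1[N:1]=[N:9][C:5](C)(C)[CH2:8]1`. Going round the ring of `CC(=O)[C@H:6]1[CH2:8][C:5](C)(C)[N:9]=[N:1]1`, C6 is bonded to C8, C8 to C5, C5 to N9, N9 to N1, and N1 back to C6. Here the carbon with the two methyl groups is bonded to nitrogen, and the methylene carbon stands next to the carbon with the acetyl group. Both products are five-membered rings. In both, C6-N1 drops to a single bond and C5-C8 drops to a single bond.

What does each transition state look like, and how high is each barrier? Both questions start from the shape: on each path the reacting atoms form a ring of five atoms, and the acetyl carbonyl group is s-trans to the reacting C6-N1 double bond. Charges are IAO charges and bond orders are Wiberg bond orders in the IAO basis, at B3LYP-D3(BJ)/def2-SVP.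

How far have the new bonds come on the substituted carbon at carbon path? C6-C5 has covered 35% of the way to its product bond order at the transition state of the substituted carbon at carbon path, and N9-C8 has covered 40% of the way to its product bond order.

And with the other pairing of the ends? C6-C8 has covered 37% of the way to its product bond order at the transition state of the substituted carbon at nitrogen path, and N9-C5 has covered 33% of the way to its product bond order.

Where do these saddle points stand along their paths? The transition state is early in both paths.

How high are the two barriers? The level is ωB97M-V/def2-TZVP//B3LYP-D3(BJ)/def2-SVP in the gas phase and the energies are given in electronic energy, unless something else is named; a barrier is counted from the separated molecules. Set side by side, from the substituted carbon at nitrogen path to the substituted carbon at carbon path the barrier in electronic energy above the separated molecules at ωB97M-V/def2-TZVP//B3LYP-D3(BJ)/def2-SVP in the gas phase goes up by 2.0 kcal/mol, from 20.2 kcal/mol to 22.2 kcal/mol. The substituted carbon at nitrogen path is favoured over the substituted carbon at carbon path, of the paths computed.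

What sets the two transition states apart? One question is whether either new bond has come further than its partner on the same path. N9-C8 and C6-C5 are about equally far along at the transition state of the substituted carbon at carbon path. For the other pairing, at the transition state of the substituted carbon at nitrogen path, C6-C8 and N9-C5 are about equally far along.

Where does the charge sit on the four reacting atoms? Take the diazo ends and then the alkene ends of each path. The diazo ends of the first pairing carry a charge of -0.18 e on C6 at the transition state of the substituted carbon at carbon path and a charge of -0.07 e on N9. Its alkene ends carry a charge of -0.30 e on C8 and a charge of 0.04 e on C5. The diazo ends of the second pairing carry a charge of -0.16 e on C6 at the transition state of the substituted carbon at nitrogen path and a charge of -0.09 e on N9. Its alkene ends carry a charge of -0.30 e on C8 and a charge of 0.03 e on C5.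

What about the two rings at the end of each path? The reaction energy in electronic energy between the separate, relaxed molecules of the two sides at ωB97M-V/def2-TZVP//B3LYP-D3(BJ)/def2-SVP in the gas phase on the substituted carbon at carbon path, -30.1 kcal/mol, is higher than that on the substituted carbon at nitrogen path, -34.2 kcal/mol.

One further comparison takes the barriers from the geometry calculation itself. The barrier in electronic energy above the separated molecules at B3LYP-D3(BJ)/def2-SVP in the gas phase on the substituted carbon at carbon path, 17.6 kcal/mol, is higher than that on the substituted carbon at nitrogen path, 16.3 kcal/mol.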